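Start with what sits on the reacting atoms in `CC[C:4]#[C:2]CC.Cl[B:1](Cl)[Cl:6]>>CC/[C:4](=[C:2](\CC)[Cl:6])[B:1](Cl)Cl`: an ethyl group on each of C4 and C2, and three chlorines on B1, one of them labelled Cl6.

As drawn, from left to right, this step is a haloboration of an alkyne, boron and the halogen adding to one side over four centres.

What are you looking at on the left? One molecule is an internal alkyne, `CC[C:4]#[C:2]CC`, a chain of six carbons with the triple bond C4-C2 in its middle. You can see that C4 and C2 carry the same group, and the labels alone tell them apart. The other molecule is boron trichloride, `ClB(Cl)Cl`, with a neutral boron at its centre.

And what stands on the right? You find a single molecule, `CC/[C:2]([Cl:6])=[C:4](\CC)[B:1](Cl)Cl`, an alkene in which C4-C2 is a double bond. Which bonds are new? C4-B1 forms, joining the boron to the carbon chain, and C2-Cl6 forms as well. Which bond is gone? B1-Cl6 breaks, and you can check this by following the label: Cl6 is bonded to boron on the left and to carbon on the right.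

How are the groups arranged around the new double bond? As drawn, B1 on C4 and Cl6 on C2 stand cis to each other across it, and the two ethyl groups stand cis to each other on the opposite side.

Throughout this class two molecules become one; the two reaction energies told here are taken between the separate, relaxed molecules of the two sides, as the product side's energy less the reactant side's; energies, geometries and harmonic frequencies alike come from B3LYP-D3(BJ)/def2-SVP, gas phase; each species counts as an ideal gas at 1 atm, 298.15 K. The electronic reaction energy of this step, -17.3 kcal/mol, becomes -3.0 kcal/mol in free energy: the correction amounts to +14.3 kcal/mol. +12.4 kcal/mol is the entropy term by itself: two freely moving molecules have become one, which trades translation and rotation for vibration; the remaining +1.9 kcal/mol of the correction comes from zero-point energy and thermal enthalpy. Class aside, over 22,021 computed steps in which two molecules become one, none larger than 28 non-hydrogen atoms, the median correction is +18.1 kcal/mol, four in five from +16.1 kcal/mol to +19.7 kcal/mol; a step of an unknown class can go by this: add 18.1 kcal/mol to its electronic reaction energy, give or take 2.0 kcal/mol. The margin is too narrow for some kinds of joining, though, whose correction is only about 15 kcal/mol. Within the class, over 62 counted steps, the correction has its median at +13.7 kcal/mol; +12.6 kcal/mol to +14.6 kcal/mol holds four of five; this step's own correction lies inside that range. The class's rule gives a further step's reaction energy in free energy as its electronic reaction energy plus 13.7 kcal/mol, give or take 1.1 kcal/mol, as far as that range reaches from the median; such a margin covers the correction alone and says nothing of how accurate either reaction energy is. For this step the coarser estimate is 0.8 kcal/mol, the computed value -3.0 kcal/mol: 3.8 kcal/mol away, outside the coarser rule's margin of 2.0 kcal/mol. The class's rule, worked likewise: -17.3 kcal/mol plus 13.7 kcal/mol gives -3.6 kcal/mol, 0.6 kcal/mol from the computed -3.0 kcal/mol, inside the class's margin of 1.1 kcal/mol; the nearer estimate is the class's.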